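The part that moves is a single bond between a benzene ring and a five-membered ring, and today you meet that bond in a pair of molecules. Here is case A, `[F:4][c:6]1cc(c[cH:12][c:9]1-[c:7]1[n:2](nc(-c2nnc([nH]2)S(C)(=O)=O)[cH:11]1)[CH:5]1[CH2:3]CC1)F`, and here is case B, `c1(-c2c[c:18]([c:16]([cH:14]c2)-[n:13]2[c:20]([C@H:15](c3c(cccc3Cl)Cl)C)nc([cH:19]2)C(O)(C)C)F)cc(c(CO)c(c1)F)S(=O)(=O)C`. Each shows a rotation around the bond that joins two aromatic rings, through the flat form. In both drawings the benzene ring carries fluorine, and the five-membered ring holds a pair of nitrogens. The joint itself differs. C9-C7 links a benzene carbon to a carbon of a pyrazole, whereas N13-C16 links a nitrogen of an imidazole to a benzene carbon. The pyrazole of case A has adjacent nitrogens, and the imidazole of case B has a carbon between its nitrogens. The coordinates and energies stem from OrbMol v2 (a neural network potential). Before you look at any result, find the edges: as one ring swings past the other, each edge of the benzene ring meets an edge of the five-membered ring.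

Take case A first. What stands beside its axis? Of the four atoms beside the axis of case A, C6 bears a fluorine, C12 bears a hydrogen, N2 bears a branched alkyl carbon and C11 bears a hydrogen. That alkyl carbon, C5, sits in a cyclobutyl ring, and the far side of the pyrazole carries a triazole with a methylsulfonyl group. Which edges meet? In the flat form of case A C6 lines up with C11, and C12 with N2. How far does the ring travel? The twist about C9-C7 of case A is about 60° in the starting form, 1° at the top of the barrier and about 55° in the final form. The dihedral angle C6-C9-C7-N2 of case A measures -179° at the top of the barrier. What touches on the way? On the edge where C6 of case A faces C11, the closest contact at the top of the barrier is F4···H11 at 2.16 Å; where C12 of case A passes N2, the nearest approach is H12···H5 at 1.95 Å. And the axis itself? C9-C7 of case A reads 1.48 Å at the top of the barrier, against 1.47 Å in the starting form and 1.47 Å in the final form. Does anything else move? N2-C5 of case A turns as well on the way, and at the top of the barrier the torsion angle C7-N2-C5-C3 of case A comes to 74°.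

What does the passage cost? Gas-phase electronic energy is meant, counted from the starting form. Case A makes a climb of 6.5 kcal/mol to the saddle point for case A. One starting conformer of each molecule was followed. Counted from the start, the final form of case A is 1.2 kcal/mol higher. You can also read off a barrier of 5.3 kcal/mol for the way back of case A. The potential was fitted to ωB97M-V in def2-TZVPD.

Now look at case B, where the benzene ring carries, opposite N13, a further benzene ring with fluorine, hydroxymethyl and methylsulfonyl groups. And who are the neighbours of N13-C16? Next to the axis of case B, C18 bears a fluorine, C14 bears a hydrogen, C20 bears a branched alkyl carbon and C19 bears a hydrogen. That alkyl carbon bears a methyl group and a dichlorophenyl ring, and the remaining imidazole carbon bears a hydroxyl-carrying carbon with a pair of methyl groups. Which edges meet this time? At the top of the barrier C20 of case B faces C14 and C19 faces C18. At the top of the barrier, where C20 of case B meets C14, H15···H14 is down to 1.98 Å. And the turn? The twist of one ring against the other of case B moves from about 75° through 6° at the top of the barrier to about 70°. The path runs up to a saddle point 14.4 kcal/mol above the start for case B. One saddle point was computed per molecule, and more may exist. Counted from the start, the final form of case B is 1.7 kcal/mol higher.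

So how do the pair compare? The barrier of case B is 7.9 kcal/mol higher than that of case A. Set the drawings side by side: the pyrazole carries its cyclobutyl ring on nitrogen, while the imidazole carries its branched group on carbon. These are different molecules, so a gap in barrier need not come from the axis alone.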